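The step is `C[C:7]1=[C:5](C)CN[CH:2]=[N:4]1>>C[C:7]1=[N:4][CH:2]2NC[C:5]21C`. What changes in this step is this: a carbon-carbon bond forms, a carbon-nitrogen single bond becomes a double bond, a carbon-carbon double bond becomes a single bond and a carbon-nitrogen double bond becomes a single bond; the class of this step holds steps that start from one molecule, taken from a public data set and computed anew, that share one pattern of such changes with it. In the steps of one class the same bonds change and the same ones share an atom; the members have at most 10 non-hydrogen atoms.

C5-C2 has to be made across a six-membered ring, while C7-C5 drops to a single bond, C7-N4 rises to a double bond and C2-N4 drops to a single bond. The reactant is a neutral ring of four carbons and two nitrogens, running from N4 through C2, an amine nitrogen bearing hydrogen, a methylene carbon, C5 and C7 back to N4. Its two double bonds stand at the ends of an unbranched chain of the four reacting atoms, in the sequence C5, C7, N4, C2. C5 bears a methyl group and the ring methylene, C7 bears a methyl group, and C2 bears one hydrogen and the amine nitrogen. N4 carries no substituent, and its only neighbours are C2 and C7. At the saddle point the reacting atoms form a ring of four atoms. The product is new in having two four-membered rings that share the bond C5-C2: one contains C7 and N4, the other the amine nitrogen and the methylene carbon. C5 now bears four carbons, and C2 bears hydrogen and two nitrogens beside C5.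

Both barriers are electronic energies in the gas phase, counted from the minimum at the reactant end of the path, on geometries from B3LYP-D3(BJ)/def2-SVP. At B3LYP/def2-SVP this step's barrier is 68.6 kcal/mol, at B3LYP-D3(BJ)/def2-SVP 69.1 kcal/mol: a move by +0.5 kcal/mol. In its class, 289 steps computed alike, the same change comes to -0.3 kcal/mol in the median and to between -0.8 kcal/mol and +0.1 kcal/mol in eight of ten: this step lies over the upper end of that span. The class's median move is small, -0.3 kcal/mol, so it is the allowance that counts; the barrier at B3LYP-D3(BJ)/def2-SVP of a next step computed alike is estimated by its barrier at B3LYP/def2-SVP with the class's median added, give or take 0.5 kcal/mol: the sum lay that near in eight of ten or more of the steps counted. With nothing added this step's barriers at B3LYP/def2-SVP and at B3LYP-D3(BJ)/def2-SVP lie 0.5 kcal/mol apart; the class's median added gives a sum of 68.3 kcal/mol, 0.8 kcal/mol away: outside the allowance; for this one step adding the median widens the miss. The 289 steps counted include this step.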